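`c1ccc([C:6]#[N+:3][CH2-:8])cc1.FC(F)(F)C[C:1]#[CH:5]>>FC(F)(F)C[C:1]1=[CH:5][C:6](c2ccccc2)=[N:3][CH2:8]1`

`c1ccc([C:6]#[N+:3][CH2-:8])cc1.c1cc(C[C:1]#[CH:5])co1>>c1ccc([C:6]2=[N:3][CH2:8][C:1](Cc3ccoc3)=[CH:5]2)cc1`

The two reactions drawn here belong to one class: read from left to right, each is a 1,3-dipolar cycloaddition of a nitrile ylide to an alkyne.

One group separates the two reactions: the alkyne of the trifluoromethyl member carries a trifluoromethyl group where the alkyne of the 3-furyl member carries a 3-furyl group. The nitrile ylide is the same molecule in both members. Its carbon C6 bears a phenyl ring and is triply bonded to N3, which has a formal positive charge; N3 is also bonded to the methylene carbon C8, which has a formal negative charge. Each alkyne is terminal: C5 carries a hydrogen, and C1 carries a methylene carbon. The changed group stands on that methylene carbon, one atom beyond C1, so it sits on no reacting atom but on a neighbour of one.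

In both reactions two bonds form, C6-C5 and C8-C1, and none breaks, as drawn. C5-C1, a triple bond in the alkyne, is a double bond in the product, and the triple bond at N3 is likewise a double bond there. Each product is a neutral molecule with a five-membered ring of four carbons and one nitrogen. In that ring, C8 is a methylene carbon between N3 and C1, C6 keeps the phenyl ring, C5 keeps its hydrogen, and C1 keeps the side chain with the changed group, outside the ring.

Electronic energy and the level B3LYP-D3(BJ)/def2-SVP apply to every barrier here; at 1.0 kcal/mol or less a gap counts as too close to call; for either member a barrier is the height above the separated molecules; no structure is optimised anew in the solvent model: the geometries are the gas-phase ones.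

The trifluoromethyl member comes to a barrier of 4.6 kcal/mol in the gas phase, the 3-furyl member to one of 6.3 kcal/mol: the two lie 1.7 kcal/mol apart, and the trifluoromethyl member has the lower barrier.

In a conductor-like polarizable continuum model of acetonitrile the calculation gives 5.9 kcal/mol for the trifluoromethyl member and 7.7 kcal/mol for the 3-furyl member; the trifluoromethyl member's is the lower by 1.8 kcal/mol.

The trifluoromethyl member's barrier moves by +1.3 kcal/mol from the gas phase to the conductor-like model of acetonitrile, the 3-furyl member's by +1.4 kcal/mol; the 3-furyl member's barrier less the trifluoromethyl member's makes a gap of +1.7 kcal/mol before the change and of +1.8 kcal/mol after, a move of 0.1 kcal/mol.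

For the 242 pairs counted in this class, which 245 reactions make up, barriers move by 1.8 kcal/mol in the median, gaps by 0.4 kcal/mol, each taken without its sign; in eight of ten pairs the gap moves by 0.8 kcal/mol at most; the order that is called in the gas phase, in 167 pairs, stands in the conductor-like model of acetonitrile in 154, is turned round in none and is too close to call in 13; this pair is among those counted.

Turning to a further pair of the class, carry the gap over from the gas phase to the conductor-like model of acetonitrile unchanged and allow 0.8 kcal/mol, which covers eight cases of ten; a single barrier is another matter: its median move, 1.8 kcal/mol, is at least twice the gap's, 0.4 kcal/mol; these numbers are on the change of medium alone, not on how true the continuum model is.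

Here the gap moves by 0.1 kcal/mol, which is within the allowance of 0.8 kcal/mol; the trifluoromethyl member has the lower barrier in the gas phase and in the conductor-like model of acetonitrile alike: the order holds.

How often such an estimate holds was counted on some computed cases of the class; for further cases it may hold less often.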